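`[CH2:4]1[N:6]([C:2](=[O:8])Cn2c3ccccc3c(c2)C(C)=O)[CH2:5][CH2:3][CH:7]([C:9](OC)=O)[CH2:1]1`

Start with the ring C1-C4-N6-C5-C3-C7, the part that moves in `[CH2:4]1[N:6]([C:2](=[O:8])Cn2c3ccccc3c(c2)C(C)=O)[CH2:5][CH2:3][CH:7]([C:9](OC)=O)[CH2:1]1`. No bond forms or breaks: this is a piperidine ring passing out of its chair. N6 carries an acyl group through C2, with O8 on that carbon, and C7 carries a methyl ester through C9. From C2, a methylene leads to the nitrogen of an indole that bears an acetyl group. In the chair, C9 on C7 is equatorial. What are the two ends of this motion? The two minima are a chair and a twist-boat. The neural network potential OrbMol v2 produced both geometries and energies.

The forecaster began at N6, reasoning that the acyl group made it an almost planar amide nitrogen, with its lone pair delocalised into the C2-O8 carbonyl. The forecaster then judged the torsions about C4-N6 and C5-N6 to be softer than those in a plain carbocycle, and so took the familiar carbocyclic values for the barrier and the twist form and lowered both somewhat. Twisting the amide would have lost resonance energy, the forecaster argued, so the ring was pictured passing through a half-chair-like geometry with N6 already almost planar, which left the eclipsing cost mainly on C1-C7, C3-C7 and the carbons next to them. The forecaster thought the contacts of O8 or the side-chain methylene with the hydrogens on C4 and C5 changed little along the way. In the twist-boat, the forecaster reasoned, the ester on C7 could take a roughly pseudo-equatorial place, paying a little through extra gauche contacts but meeting no severe flagpole clash, as N6 had no out-of-plane substituent across the ring. The forecaster treated the distant indole and its acetyl group as a spectator, allowing them only small electrostatic changes in the gas phase.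

What did the calculation find? The measure is gas-phase electronic energy, from the starting form. From the chair, the ring makes a climb of 8.5 kcal/mol to the saddle point. A single starting conformer underlies the barrier. For the barrier the guess came to 9.5 kcal/mol, 1.0 kcal/mol too high. The end lies 2.6 kcal/mol above the start. The guess for the end minus the start, 4.5 kcal/mol, came out 1.9 kcal/mol too high. And the return? The twist-boat faces a barrier of 5.9 kcal/mol for the way back. The potential was built to copy ωB97M-V with def2-TZVPD.

How does the ring look along the way? The ring's puckering amplitude goes from 0.56 Å in the chair to 0.55 Å at the top of the barrier and to 0.75 Å in the twist-boat. The angle sum at N6 reads 360° at the top of the barrier, against about 360° in the chair and about 360° in the twist-boat. The tilt about N6-C2, counted from flat, measures about 5° at the top of the barrier. Other ways out of this chair, and the other chair, were not computed.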